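In the step `CS[C:3]1=[CH:9][C@@H:7]2[C:6](=O)[O:11][C@H:4]1[CH:1]=[C:10]2C(F)(F)F>>O=[C:6]=[O:11].CS[c:3]1[cH:4][cH:1][c:10](C(F)(F)F)[cH:7][cH:9]1`, the bridgehead C4 carries the ring oxygen O11 and stands next to C3, which bears the methylthio group. The other bridgehead, C7, carries the carbonyl carbon C6 and stands next to C10, which bears the trifluoromethyl group. As drawn, C3 and C9 share a double bond, and so do C1 and C10. Two bonds break, C7-C6 and C4-O11, and the bridge leaves as `O=C=O`. The six-membered carbon ring that carried the bridge ends as the benzene ring of `CSc1ccc(C(F)(F)F)cc1`, with the two substituents across the ring from each other. As drawn, from left to right, this step is a retro-Diels-Alder loss of carbon dioxide from the bicyclic adduct of a 2-pyrone and an alkyne.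

From these structures the transition state should already enjoy much of the stabilisation of the new benzene ring. The forecaster judged that the two substituents should neither help nor hinder the transition state strongly. The forecaster reasoned that the new benzene ring should be one part of the driving force of the reaction. It argued that the release of carbon dioxide should be the other part.

The level is ωB97M-V/def2-TZVP//B3LYP-D3(BJ)/def2-SVP in the gas phase and the energies are given in electronic energy, unless something else is named; a barrier is counted from the reactant at its lowest located minimum. For the climb to the saddle point, the calculation arrives at a 23.1 kcal/mol barrier in electronic energy above the reactant at its lowest located minimum at ωB97M-V/def2-TZVP//B3LYP-D3(BJ)/def2-SVP in the gas phase. The blind forecast of 28.0 kcal/mol for the barrier in electronic energy above the reactant at its lowest located minimum at ωB97M-V/def2-TZVP//B3LYP-D3(BJ)/def2-SVP in the gas phase came out 4.9 kcal/mol too high.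

The next question is what the other levels give. For the full set, with the saddle point and the minima on both sides kept as optimised at B3LYP-D3(BJ)/def2-SVP, the barrier in electronic energy above the reactant at its lowest located minimum in the gas phase comes to 17.8 kcal/mol at B3LYP-D3(BJ)/def2-SVP, 20.6 kcal/mol at PBE0-D3(BJ)/def2-TZVP, 21.6 kcal/mol at ωB97X-D/6-311+G(d,p), 23.4 kcal/mol at ωB97X-D/def2-SVP and 23.1 kcal/mol at ωB97M-V/def2-TZVP. Three shifts count from the level of the geometries. In electronic energy in the gas phase, the change from B3LYP-D3(BJ)/def2-SVP to PBE0-D3(BJ)/def2-TZVP//B3LYP-D3(BJ)/def2-SVP raises the barrier, counted from the reactant at its lowest located minimum, by 2.8 kcal/mol. Next, in electronic energy in the gas phase, the change from B3LYP-D3(BJ)/def2-SVP to ωB97X-D/6-311+G(d,p)//B3LYP-D3(BJ)/def2-SVP raises the barrier, counted from the reactant at its lowest located minimum, by 3.8 kcal/mol. Likewise, in electronic energy in the gas phase, the change from B3LYP-D3(BJ)/def2-SVP to ωB97X-D/def2-SVP//B3LYP-D3(BJ)/def2-SVP raises the barrier, counted from the reactant at its lowest located minimum, by 5.6 kcal/mol.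

Continuum media come last. Going from the gas phase to a conductor-like polarizable continuum model of acetonitrile at B3LYP-D3(BJ)/def2-SVP, in electronic energy, moves the barrier, counted from the reactant at its lowest located minimum, by 1.0 kcal/mol, which counts as about the same. Alongside it, going from the gas phase to the SMD (solvation model based on density) continuum model of acetonitrile at B3LYP-D3(BJ)/def2-SVP, in electronic energy, moves the barrier, counted from the reactant at its lowest located minimum, by 0.9 kcal/mol, which counts as about the same. Turning to the other solvent, going from the gas phase to a conductor-like polarizable continuum model of toluene at B3LYP-D3(BJ)/def2-SVP, in electronic energy, moves the barrier, counted from the reactant at its lowest located minimum, by 0.5 kcal/mol, which counts as about the same. Finally, going from the gas phase to the SMD (solvation model based on density) continuum model of toluene at B3LYP-D3(BJ)/def2-SVP, in electronic energy, moves the barrier, counted from the reactant at its lowest located minimum, by 0.5 kcal/mol, which counts as about the same.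

The step leads to the benzene ring and carbon dioxide. The path ends with a reaction energy in electronic energy between the minima at the two ends of the path at ωB97M-V/def2-TZVP//B3LYP-D3(BJ)/def2-SVP in the gas phase that comes to -45.7 kcal/mol. Beside this stands a reaction energy in electronic energy between the minima at the two ends of the path at B3LYP-D3(BJ)/def2-SVP in the gas phase that comes to -51.2 kcal/mol. The calculation also has a reaction energy in electronic energy between the separate, relaxed molecules of the two sides at ωB97M-V/def2-TZVP//B3LYP-D3(BJ)/def2-SVP in the gas phase that comes to -42.4 kcal/mol. The blind forecast of -36.0 kcal/mol for the reaction energy in electronic energy between the separate, relaxed molecules of the two sides at ωB97M-V/def2-TZVP//B3LYP-D3(BJ)/def2-SVP in the gas phase came out 6.4 kcal/mol too high.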